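`Brc1ccc([C@@H:10]2[CH2:11][C@H:7]3[CH:2]=[CH:5][C@@H:8]2[CH:6]=[CH:9]3)cc1`

One change only: the group on C10 is 4-bromophenyl in `Brc1ccc([C@@H:10]2[CH2:11][C@H:7]3[CH:2]=[CH:5][C@@H:8]2[CH:6]=[CH:9]3)cc1` and cyanomethyl in `N#CC[C@@H:10]1[CH2:11][C@H:7]2[CH:2]=[CH:5][C@@H:8]1[CH:6]=[CH:9]2`. The rest of the skeleton is drawn alike in both. The 4-bromophenyl reaction as drawn is `Brc1ccc([C@@H:10]2[CH2:11][C@H:7]3[CH:2]=[CH:5][C@@H:8]2[CH:6]=[CH:9]3)cc1>>Brc1ccc([CH:10]=[CH2:11])cc1.[cH:7]1[cH:2][cH:5][cH:8][cH:6][cH:9]1`, and the cyanomethyl one is `N#CC[C@@H:10]1[CH2:11][C@H:7]2[CH:2]=[CH:5][C@@H:8]1[CH:6]=[CH:9]2>>N#CC[CH:10]=[CH2:11].[cH:7]1[cH:2][cH:5][cH:8][cH:6][cH:9]1`. Two bonds break, C7-C11 and C8-C10. C10-C11 gains double-bond character in the alkene that leaves, which carries the varied group, and C7, C2, C5, C8, C6 and C9 end up as the benzene ring. So the change sits right at the reacting atoms: C10 is itself an atom that loses a bond, and the group hangs directly on it.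

Open questions for later me: how high is the barrier in each member, which of the two breaking bonds answers to the swap, and where does each step end?

Barrier first. Convention for everything below: unless something else is named, barriers are counted from the reactant at its lowest located minimum and given in electronic energy, in the gas phase, at ωB97M-V/def2-TZVP//B3LYP-D3(BJ)/def2-SVP. In the calculation, going from the cyanomethyl member to the 4-bromophenyl member lowers the barrier in electronic energy above the reactant at its lowest located minimum at ωB97M-V/def2-TZVP//B3LYP-D3(BJ)/def2-SVP in the gas phase by 3.9 kcal/mol, from 35.6 kcal/mol to 31.7 kcal/mol.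

Now the two saddle points, one at a time. For anything on how far a bond has come, bond orders are Wiberg bond orders in the IAO basis, at B3LYP-D3(BJ)/def2-SVP. The group stands on C10. The bond to ask about next is C8-C10, the one that C10 gives up. How long is it in each member? C8-C10 at the transition state of the 4-bromophenyl member, 2.28 Å, is longer than that bond at the transition state of the cyanomethyl member, 2.14 Å. Then C7-C11, whose C11 is the neighbour of C10. What length does it have at each saddle point? C7-C11 at the transition state of the cyanomethyl member, 2.06 Å, is longer than that bond at the transition state of the 4-bromophenyl member, 1.93 Å.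

Setting the two bonds against each other inside one member, C8-C10 at the transition state of the 4-bromophenyl member, 2.28 Å, is longer than C7-C11, 1.93 Å. In the other member, C7-C11 at the transition state of the cyanomethyl member, 2.06 Å, is shorter than C8-C10, 2.14 Å. Which bond has come further in each? At the transition state of the 4-bromophenyl member, C8-C10 is further along than C7-C11, while C8-C10 and C7-C11 are about equally far along at the transition state of the cyanomethyl member. Put side by side, the mean share of their change in bond order that the two breaking bonds have made at the transition state of the cyanomethyl member, 49%, and that at the transition state of the 4-bromophenyl member, 50%, are about the same. How evenly do the two bonds change? The synchronicity at the transition state of the cyanomethyl member, 0.96, is larger than that at the transition state of the 4-bromophenyl member, 0.80. On the path as a whole, the transition state is central in both members.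

Where does each step end, once alkene and benzene are apart? The reaction energy in electronic energy between the separate, relaxed molecules of the two sides at ωB97M-V/def2-TZVP//B3LYP-D3(BJ)/def2-SVP in the gas phase for the cyanomethyl member, 0.6 kcal/mol, is higher than that for the 4-bromophenyl member, -3.0 kcal/mol.

Does the C7-C11 distance at the transition state go along with the barrier? In this pair the lower barrier in electronic energy above the reactant at its lowest located minimum at ωB97M-V/def2-TZVP//B3LYP-D3(BJ)/def2-SVP in the gas phase goes with the shorter C7-C11 distance at the transition state.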